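Which groups sit on or next to the reacting atoms of `CCC/[CH:1]=[CH:7]\[CH2:2][N:5]=[N+:4]=[N-:9]>>CCC[C@H:1]([CH:7]=[CH2:2])[N:9]=[N+:4]=[N-:5]`?

As drawn, from left to right, this step is a [3,3]-sigmatropic shift of an allylic azide (Winstein rearrangement).

In the reactant, a propyl group and one hydrogen sit on C1. C1 is double-bonded to C7, and the propyl group and C2 lie cis across that double bond. C2 is a methylene carbon that carries the azide group through N5; N4 is the central nitrogen and N9 the terminal one.

Which bonds change? N9-C1 forms and N5-C2 breaks. C7-C1 drops to a single bond, and C2-C7 rises to a double bond.

What does the product look like? C1 now carries the azide group through N9, and also a vinyl group made up of C7 and C2, with C2 as its terminal methylene. C1 is a stereocentre, drawn with one configuration. N5 is now the terminal nitrogen, and the formal negative charge that stood on N9 in the reactant stands on N5.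

The zero of every barrier is the reactant at its lowest located minimum; a solvent model enters by single points alone, on the geometries optimised in the gas phase; the level is B3LYP-D3(BJ)/def2-SVP throughout, and the kind of energy is electronic.

For this step the calculation gives a barrier of 25.0 kcal/mol in the gas phase and of 24.1 kcal/mol in a conductor-like polarizable continuum model of toluene, and the shift is -0.9 kcal/mol.

Taking the 140 counted steps of the class together, the median of the shifts is -0.9 kcal/mol, and -1.4 kcal/mol to -0.4 kcal/mol is the span of eight in ten; this step belongs to those counted and lies within that span.

Where a further step of this class comes in, to get the barrier in the conductor-like model of toluene, take 0.9 kcal/mol off the one in the gas phase; the margin on that is 0.5 kcal/mol (so far does the span reach from its median); the margin tells how well the one medium's barrier can stand in for the other's, nothing on the continuum model's accuracy; at 0.5 kcal/mol the margin is over half of the median's 0.9 kcal/mol: the rule says which way the barrier shifts rather than how far.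

Put to this step, the rule gives 25.0 kcal/mol less 0.9 kcal/mol, or 24.1 kcal/mol: to the tenth the barrier computed in the conductor-like model of toluene; with nothing taken off the gap would be 0.9 kcal/mol.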